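How high is the barrier here? I turn to the drawing. The step reads `COc1cc(C[C:4](c2ccc(C)o2)=[O:2])cc(OC)c1OC.[RuH2:3]<-1<-2(<-[NH:5](CC[P]2(C)C)CC[P]1(C)C)<-[C-]#[O+]>>COc1cc(C[C@H:4](c2ccc(C)o2)[O-:2])cc(OC)c1OC.[RuH+:3]<-1<-2(<-[NH:5](CC[P]2(C)C)CC[P]1(C)C)<-[C-]#[O+]`. Both geometries and energies were obtained with a neural network potential named OrbMol v2. I read the metal before anything else. At the start Ru3 holds carbon monoxide and an amine pincer with two dimethylphosphino arms. Ru3 also holds H3 and another hydrogen, and N5 carries H5. The ketone carbon C4 holds O2, an aromatic ring with a methyl group, and a benzyl group with methoxy groups on its ring. The two molecules lie together as a single complex at the start. What happens here is the shift of a hydride from a pincer complex of ruthenium to a carbonyl group, as far as the ion pair. As drawn, C4-H3 forms, and Ru3-H3 breaks.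

The forecaster saw the drawing, the kind of step, the method and a note on the starting form, and no number. The forecaster noted that H3 sat opposite the other hydride, the most destabilising arrangement, and judged Ru3-H3 long, weak and very hydridic. It reasoned that the electron-rich phosphine arms added to that push, while the carbon monoxide withdrew only modestly. It expected H5 to hydrogen-bond to O2 in the starting complex, placing C4 near H3 and polarising the carbonyl, and it judged that, with this bonded minimum as the start, no entropy or association cost entered the barrier. It took the ketone for a moderate acceptor, its electron-rich ring donating into C4, and expected a modest barrier that did not vanish. It reasoned that separating charge in the gas phase was costly, but that O2, held by H5 and near the cationic metal, recovered most of that cost and left the step slightly uphill. From this the forecaster expected a roughly central to somewhat early saddle point, with C4-H3 still long and Ru3-H3 stretched only modestly, the metal keeping contact with the migrating hydrogen.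

Now the calculation. OrbMol v2 was fitted to ωB97M-V/def2-TZVPD, and a small network trained at this level on similar steps corrected the electronic energies. Electronic energies contain no zero-point energy, while a hydrogen moves in this step. Gas-phase electronic energy is meant, counted from the starting form. I read off a saddle point 8.5 kcal/mol above the start. A single conformer and arrangement of the partners was followed, and a lower one is not ruled out. The second minimum sits 5.3 kcal/mol above the first. For the barrier the forecast stood at 11.0 kcal/mol, 2.5 kcal/mol too high. For end minus start the guess came to 4.0 kcal/mol, 1.3 kcal/mol too low.

I take the moving hydrogen next. At the top C4-H3 stands at 1.58 Å. The forecast of 1.58 Å for C4-H3 in the transition structure met the computed value. Ru3-H3 is 1.78 Å at the top. On Ru3-H3 at the transition state the forecaster gave 1.85 Å, which is 0.07 Å too long. The angle Ru3-H3-C4 measures 147° at the top. Then I check the amine proton and O2. At the top O2···H5 comes to 1.71 Å. At the top N5-H5 reads 1.04 Å. The angle N5-H5-O2 is 162° at the top. O2-C4 is 1.26 Å at the top. At the top Ru3-N5 measures 2.18 Å. One last look at the partners. The step ends at an ion pair, in which O2 is held by H5 on N5. It is not drawn, but at the end H3 is still held by Ru3 as well. Bond lengths at the start and the end are left out, as too few were checked.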